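Before any energy, the drawing has to be read: `CC(=O)OC[C:1]#[N+:2][N-:3]/[C:4](C)=[N:9]/c1ccccc1>>CC(=O)OC[c:1]1[n:2][n:3][c:4](C)[n:9]1-c1ccccc1`. C1 carries a methylene group, and that methylene carries the acetate ester through its oxygen. N2 bears the formal positive charge and N3 the formal negative charge. C4 carries a methyl group, and N9, doubly bonded to C4, carries a phenyl ring. What must change? C1 and N9 stand at the two ends of an open chain, and the product has them bonded: C1-N9 forms and closes a five-membered ring. Both formal charges are gone in the product. As drawn, C1-N2 drops from a triple to a double bond, N3-C4 rises to a double bond and C4-N9 drops to a single bond. As drawn, from left to right, this step is a ring closure of an N-imidoyl nitrile imine to a 4H-1,2,4-triazole.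

The drawing can take us no further. How high is the barrier to this closure? And how much of that number depends on the level used? The saddle point and the minima on both sides were optimised at B3LYP-D3(BJ)/def2-SVP, and every other level here is a single point on those structures. One convention comes ahead of any number: the setting, unless another is named: electronic energy, B3LYP-D3(BJ)/def2-SVP, the gas phase, with a barrier measured from the reactant at its lowest located minimum.

A sceptic asks for the shifts ahead of the values, one level at a time. Going from B3LYP-D3(BJ)/def2-SVP to PBE0-D3(BJ)/def2-TZVP//B3LYP-D3(BJ)/def2-SVP, in electronic energy in the gas phase, moves the barrier, counted from the reactant at its lowest located minimum, by 0.2 kcal/mol: the two values count as about the same. For the second single point, going from B3LYP-D3(BJ)/def2-SVP to ωB97X-D/def2-TZVP//B3LYP-D3(BJ)/def2-SVP, in electronic energy in the gas phase, moves the barrier, counted from the reactant at its lowest located minimum, by 0.1 kcal/mol: the two values count as about the same.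

A shift is a difference, though, and the values themselves still have to be seen. Keeping the structures of the saddle point and of the minima on both sides as B3LYP-D3(BJ)/def2-SVP gave them, the barrier in electronic energy above the reactant at its lowest located minimum in the gas phase is 3.4 kcal/mol at B3LYP-D3(BJ)/def2-SVP, 3.2 kcal/mol at PBE0-D3(BJ)/def2-TZVP and 3.3 kcal/mol at ωB97X-D/def2-TZVP.

What separates the two ends of the step, once the ring is closed? The calculation has a reaction energy of -56.6 kcal/mol between the reactant and the product, each at its lowest located minimum, in electronic energy at B3LYP-D3(BJ)/def2-SVP in the gas phase. The first single point brings a reaction energy of -61.6 kcal/mol between the reactant and the product, each at its lowest located minimum, in electronic energy at PBE0-D3(BJ)/def2-TZVP//B3LYP-D3(BJ)/def2-SVP in the gas phase. The second brings a reaction energy of -63.8 kcal/mol between the reactant and the product, each at its lowest located minimum, in electronic energy at ωB97X-D/def2-TZVP//B3LYP-D3(BJ)/def2-SVP in the gas phase.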